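In `C[CH2:1][OH:4].C[C@H](c1cccc(C#N)c1)[CH:7]=[O:6]>>C[CH:1]=[O:4].C[C@H](c1cccc(C#N)c1)[CH2:7][OH:6]`, two bonds form and two break: H1-C7 and H4-O6 are the new bonds, while H1-C1 and O4-H4 are lost. The two departing hydrogens, H1 on C1 and H4 on O4, stand on neighbouring atoms of the alcohol. The two receiving atoms, C7 and O6, are the carbon and the oxygen of the carbonyl group. As drawn, C1-O4 rises to a double bond and C7-O6 drops to a single bond. The carbon next to C7 carries a methyl group, a hydrogen and the aryl ring with its cyano group, and none of these bonds is drawn as changing. The step drawn here, read from left to right, is an uncatalysed transfer of two hydrogens from an alcohol to a carbonyl group.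

The saddle point and the minima on both sides were optimised at B3LYP-D3(BJ)/def2-SVP, and each further level is a single point on those geometries. How high is the saddle point above the separated molecules? How much does that number differ from level to level? What separates the two sides of the equation? The discussion concerns this one saddle point and ranks none of the levels. What follows is electronic energy at B3LYP-D3(BJ)/def2-SVP in the gas phase, with each barrier counted from the separated molecules, wherever nothing else is named.

On the geometry's own terms, the step carries a barrier of 17.4 kcal/mol at B3LYP-D3(BJ)/def2-SVP in the gas phase, in electronic energy, above the separated molecules. One single point keeps the basis set of the optimisation, and there the step carries a barrier of 23.7 kcal/mol at B3LYP/def2-SVP//B3LYP-D3(BJ)/def2-SVP in the gas phase, in electronic energy, above the separated molecules. The other keeps the functional of the optimisation and takes another basis set, and its result is a barrier of 20.6 kcal/mol at B3LYP-D3(BJ)/6-31G(d)//B3LYP-D3(BJ)/def2-SVP in the gas phase, in electronic energy, above the separated molecules.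

Now the two sides of the equation. The optimisation's own level assigns the step a reaction energy of -1.7 kcal/mol at B3LYP-D3(BJ)/def2-SVP in the gas phase, in electronic energy, between the separate, relaxed molecules of the two sides. The single point with the same basis set assigns it a reaction energy of -0.9 kcal/mol at B3LYP/def2-SVP//B3LYP-D3(BJ)/def2-SVP in the gas phase, in electronic energy, between the separate, relaxed molecules of the two sides, and the one with the other basis set assigns it a reaction energy of -1.5 kcal/mol at B3LYP-D3(BJ)/6-31G(d)//B3LYP-D3(BJ)/def2-SVP in the gas phase, in electronic energy, between the separate, relaxed molecules of the two sides.

What lies between each single-point barrier and the barrier of the optimisation's own level? Taking the levels in the same order, going from B3LYP-D3(BJ)/def2-SVP to B3LYP/def2-SVP//B3LYP-D3(BJ)/def2-SVP, in electronic energy in the gas phase, raises the barrier, counted from the separated molecules, by 6.3 kcal/mol. For the other basis set, going from B3LYP-D3(BJ)/def2-SVP to B3LYP-D3(BJ)/6-31G(d)//B3LYP-D3(BJ)/def2-SVP, in electronic energy in the gas phase, raises the barrier, counted from the separated molecules, by 3.2 kcal/mol.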